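The bonds to be made and broken come off the drawing `CO[C:9](=[CH2:3])[CH-:6][N+:8]#[C:2]c1ccc(C(C)=O)cc1>>CO[C:9]1=[CH:6][N:8]=[C:2](c2ccc(C(C)=O)cc2)[CH2:3]1`: C2-C3 forms, and no bond is drawn as breaking. C9-C3 drops to a single bond, and C6-C9 rises to a double bond. C2-N8 is drawn triple on the left and double on the right.

The step drawn here, read from left to right, is a 1,5-electrocyclisation of a C-vinyl nitrile ylide.

Which groups sit at the reacting atoms? C2 bears a phenyl ring with an acetyl group in the para position. C3 is a methylene end, bonded to C9, and C9 carries the methoxy group. C6 holds one hydrogen and the formal negative charge, and N8 holds the formal positive charge. The product ring has five atoms.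

That leaves several things open. How many stages does the path have? How close are the two ends of the new bond at the saddle point, and how have the neighbouring bonds changed there? Does charge move at either end? How high is the climb, and where does the step end?

The stages come first. The path has a single stage, and its saddle point has a single imaginary frequency of 353i cm-1.

How close have the two ends come? The optimised saddle point has C2-C3 measuring 2.44 Å at the transition state, against C2-C3 measuring 1.51 Å at the product end of the path.

How far does that take the new bond? The charges are IAO charges and the bond orders are of Wiberg's kind, in the IAO basis, at B3LYP-D3(BJ)/def2-SVP. In these terms C2-C3 has made 24% of its change in bond order at the transition state, with a bond order of 0.29 for C2-C3. The saddle point is early.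

And the bonds around the forming ring? The same structure has a bond order of 1.50 for C9-C3 at the transition state, a bond order of 1.23 for C6-C9 and a bond order of 1.85 for C2-N8.

Does charge move at either end of the new bond? At C2 the calculation has a charge of -0.03 e on C2 at the reactant end of the path, then a charge of 0.04 e on C2 at the transition state. At C3 it has a charge of -0.42 e on C3 at the reactant end of the path, then a charge of -0.42 e on C3 at the transition state.

Now the height of the climb. Energies are given in electronic energy at ωB97M-V/def2-TZVP//B3LYP-D3(BJ)/def2-SVP in the gas phase and a barrier is counted from the minimum at the reactant end of the path, unless something else is named. On the geometries optimised at B3LYP-D3(BJ)/def2-SVP, the saddle point's and those of the minima on both sides, the barrier in electronic energy above the minimum at the reactant end of the path in the gas phase comes to 12.0 kcal/mol at B3LYP-D3(BJ)/def2-SVP, 12.2 kcal/mol at B3LYP/6-31G(d), 12.7 kcal/mol at M06-2X/6-311+G(d,p), 10.8 kcal/mol at PBE0-D3(BJ)/def2-TZVP and 10.8 kcal/mol at ωB97M-V/def2-TZVP.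

Does the surrounding medium alter this? The barrier, counted from the reactant at its lowest located minimum, moves by 0.1 kcal/mol on the way from the gas phase into the SMD (solvation model based on density) continuum model of acetonitrile, at B3LYP-D3(BJ)/def2-SVP, in electronic energy: the two values count as about the same.

Where does the step end? Closure of the ring comes with a reaction energy of -46.6 kcal/mol in electronic energy between the minima at the two ends of the path at ωB97M-V/def2-TZVP//B3LYP-D3(BJ)/def2-SVP in the gas phase.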